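`O=[C:8]1[CH2:4][C@@H:1](Br)[CH2:6]1`

What becomes of the ring bonds C4-C1 and C6-C8 in `O=[C:8]1[CH2:4][C@@H:1](Br)[CH2:6]1>>O=[C:8]=[CH2:4].Br[CH:1]=[CH2:6]`, and what barrier does the calculation give for this step? The step drawn here, read from left to right, is a [2+2] cycloreversion of a cyclobutanone to a ketene and an alkene. Two bonds have to break, C4-C1 and C6-C8, and no new bond joins atoms that were apart. The reactant is a cyclobutanone whose four-membered ring runs C8, C4, C1, C6. C8 is the carbonyl carbon, double-bonded to oxygen, and C4 and C6 are methylene carbons. C1 carries one hydrogen and the bromine. C4-C8 rises to a double bond, which gives the ketene from C4, C8 and the oxygen. C1-C6 rises to a double bond, which gives bromoethene from C1, C6 and the bromine. Each barrier stands above the reactant at its lowest located minimum; one level serves throughout, B3LYP-D3(BJ)/def2-SVP, and the energies are electronic; the structures are the gas-phase ones throughout, and a solvent model is laid on them in single-point calculations. This step's barrier is 52.8 kcal/mol in a conductor-like polarizable continuum model of acetonitrile and 54.5 kcal/mol in the SMD (solvation model based on density) continuum model of acetonitrile: the change of model shifts the barrier by +1.7 kcal/mol. With 53 steps of this class counted, a median shift of +1.1 kcal/mol is found, and a span of +0.8 kcal/mol to +1.4 kcal/mol for eight of ten; this step belongs to those counted and lies above that span. Should a further step of the class come up, the barrier in the SMD model of acetonitrile is estimated as the one in the conductor-like model of acetonitrile plus 1.1 kcal/mol, in most cases within 0.3 kcal/mol, the farthest that the span runs from its median; that margin is on the change of model alone. On the present step 52.8 kcal/mol plus 1.1 kcal/mol comes out at 53.9 kcal/mol; the barrier computed in the SMD model of acetonitrile is 54.5 kcal/mol, and that leaves 0.6 kcal/mol, outside the margin; with nothing added the gap would be 1.7 kcal/mol.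

How often such an estimate holds was counted on some computed cases of the class; for further cases it may hold less often.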